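Which bonds have to be made and broken in `COC[C:8](=[O:7])[CH2:1][Si:6](C)(C)C>>COC[C:8]([O:7][Si:6](C)(C)C)=[CH2:1]`? Si6-O7 has to form and Si6-C1 has to break, so one bond is made and one is lost, both at Si6. As drawn, from left to right, this step is a 1,3-shift of a silyl group from carbon to oxygen.

What is the starting molecule? It is an open-chain ketone. The carbonyl carbon C8 holds O7 by a double bond and has two carbon neighbours: C1 on one side and, on the other, the methylene carbon of a methoxymethyl group.

What sits at the reacting atoms? C1 is a methylene carbon: it bears two hydrogens and is bonded to both C8 and Si6. Si6 bears three methyl groups besides C1, which makes it a trimethylsilyl group on C1. O7 is bonded to C8 alone and carries no substituent. Si6 therefore stands at one end of the chain C1, C8, O7, and the bare oxygen stands at the other end.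

Which parts stay out of the bond changes? The methoxymethyl group on C8 and the three methyl groups on Si6 have no bond that changes. Their atoms are attached in the product as they are in the ketone.

What is new in the product? It is a silyl enol ether. C1-C8 rises to a double bond, and C1 is now a terminal methylene carbon. C8-O7 drops to a single bond, and O7 now bears the trimethylsilyl group.

Both barriers are electronic energies in the gas phase, counted from the reactant at its lowest located minimum, on geometries from B3LYP-D3(BJ)/def2-SVP. Between B3LYP/def2-SVP and B3LYP-D3(BJ)/def2-SVP this step's barrier moves by +0.6 kcal/mol: from 35.2 kcal/mol to 35.8 kcal/mol. Over 83 steps of the class, computed alike, that change has a median of +1.0 kcal/mol; its middle eight tenths run from +0.1 kcal/mol to +1.7 kcal/mol: this step lies inside that span. For a next step of this class computed alike: add the class's median to the barrier at B3LYP/def2-SVP and allow for 0.9 kcal/mol: in eight of ten or more of these steps the sum lay that near the barrier at B3LYP-D3(BJ)/def2-SVP. This step's own sum, 36.2 kcal/mol, misses its barrier at B3LYP-D3(BJ)/def2-SVP by 0.4 kcal/mol: within the allowance; without the median added the miss is 0.6 kcal/mol; this step is one of the 83 steps counted.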